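In `CC(=O)[CH:5]=[N+:9]=[N-:2].COC[C:7](C)=[CH2:3]>>COC[C@:7]1(C)[C@@H:5](C(C)=O)[N:9]=[N:2][CH2:3]1` two bonds have to form, C5-C7 and N2-C3, while C5-N9 and C7-C3 each drop to a single bond.

As drawn, from left to right, this step is a 1,3-dipolar cycloaddition of a diazo compound to an alkene.

What are the two molecules? The diazo compound is `CC(=O)[CH:5]=[N+:9]=[N-:2]`: a chain of three atoms, C5, N9 and N2, joined by double bonds, with a formal positive charge on N9 and a formal negative charge on N2. C5 carries one hydrogen and an acetyl group, whose carbonyl carbon is bonded directly to C5. The alkene is `COC[C:7](C)=[CH2:3]`, with its double bond between C7 and C3. C3 is a methylene end with two hydrogens. C7 carries a methyl group and a methoxymethyl group, and it has no hydrogen.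

Which atom of the one molecule meets which atom of the other? The carbon end of the chain, C5, pairs with the alkene carbon that bears the two groups, C7. The terminal nitrogen, N2, pairs with the methylene end, C3. At the saddle point the reacting atoms C5, N9, N2, C3 and C7 form a ring of five atoms, and the carbonyl of the acetyl group is s-trans to the C5-N9 bond.

What is new in the product? In `COC[C@:7]1(C)[C@@H:5](C(C)=O)[N:9]=[N:2][CH2:3]1` the two molecules have become one ring of three carbons and two nitrogens, and the formal charges are gone. N9 and N2 are doubly bonded to each other within that ring. C5 bears its hydrogen and the acetyl group, C7 its methyl and methoxymethyl groups, and C3 its two hydrogens.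

In this class two molecules meet at the saddle point; level, geometries and harmonic frequencies: B3LYP-D3(BJ)/def2-SVP, gas phase; both barriers count from the separated molecules.

Vibrations keep half a quantum each even at absolute zero: the zero-point energy; its change on the way to the saddle point goes into the barrier.

This reaction's barrier: 16.5 kcal/mol in electronic energy, 18.0 kcal/mol with zero-point energy; the correction is +1.5 kcal/mol.

Four in five of 641 counted reactions of the class show a correction from +1.2 kcal/mol to +2.0 kcal/mol, median +1.6 kcal/mol.

Among these reactions a correction of +1.6 kcal/mol brought the electronic barrier to the one with zero-point energy, within a margin of 0.4 kcal/mol, in at least four cases in five.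

For this reaction the sum is 18.1 kcal/mol, the computed barrier 18.0 kcal/mol: a gap of 0.1 kcal/mol, inside the margin.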